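What has to happen to the atoms in `Fc1ccccc1[C:8]#[N+:1][S-:2].FC(F)[C:3]#[CH:9]>>Fc1ccccc1-[c:8]1[n:1][s:2][cH:9][c:3]1C(F)F`, and how high is the barrier on the way there?

Two bonds have to be made, C8-C3 and S2-C9, and no bond has to be broken outright; the two triple bonds, C8-N1 and C3-C9, come down in order.

The step drawn here, read from left to right, is a 1,3-dipolar cycloaddition of a nitrile sulfide to an alkyne.

Take the nitrile sulfide, `Fc1ccccc1[C:8]#[N+:1][S-:2]`, as a chain of three atoms. C8 is joined to N1 by a triple bond, and N1 is joined to S2 by a single bond. N1 carries the formal positive charge and S2 the formal negative charge, and the molecule is neutral overall. S2 is an end atom, with N1 as its sole neighbour. At the other end, C8 bears a benzene ring, and that ring has a fluorine on the carbon next to the one joined to C8.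

The alkyne, `[CH:9]#[C:3]C(F)F`, is a terminal one. C3 and C9 share the triple bond; C9 bears a hydrogen, and C3 bears the difluoromethyl group.

The two ends of the chain, C8 and S2, are the atoms that take up the alkyne. C8 pairs with C3, the carbon with the difluoromethyl group, and S2 pairs with C9, the carbon with the hydrogen. Every atom of both molecules stays in the product.

That product, `Fc1ccccc1-[c:8]1[n:1][s:2][cH:9][c:3]1C(F)F`, is an isothiazole, a five-membered ring of C8, N1, S2, C9 and C3, closed by the new bonds C8-C3 and S2-C9. C8 now bears the fluorinated benzene ring, C3 the difluoromethyl group and C9 its hydrogen, and the formal charges on N1 and S2 are gone.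

B3LYP-D3(BJ)/def2-SVP, gas phase, for energies, geometries and harmonic frequencies alike; in this class two molecules meet at the saddle point, and both barriers count from the separated molecules.

The energy that vibrations keep at absolute zero, the zero-point energy, differs between starting point and saddle point: that difference is added.

A correction of +0.5 kcal/mol leads from 3.9 kcal/mol in electronic energy to 4.4 kcal/mol with zero-point energy.

337 reactions counted for the class: a median correction of +0.5 kcal/mol, four in five between +0.3 kcal/mol and +0.8 kcal/mol.

Adding 0.5 kcal/mol to the electronic barrier of each of these reactions gave the one with zero-point energy to within 0.3 kcal/mol in at least four cases in five: the margin to keep.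

3.9 kcal/mol plus 0.5 kcal/mol makes 4.4 kcal/mol; computed: 4.4 kcal/mol; the gap, 0.0 kcal/mol, lies inside the margin.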